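Two bonds to make in `CC(=O)[C:2]([C:4](C)=[O:7])=[C:3]=[O:5].C[C:6]#[C:9]C>>CC(=O)[c:2]1[c:4](C)[o:7][c:6](C)[c:9](C)[c:3]1=[O:5]`: O7-C6 and C3-C9. Every other change is one of bond order between atoms that stay joined. The step drawn here, read from left to right, is a [4+2] cycloaddition of an alpha-oxoketene with an alkyne to a 4H-pyran-4-one.

Now the partners, atom by atom. `CC(=O)[C:2](=[C:3]=[O:5])[C:4](C)=[O:7]` is the alpha-oxoketene, and C2 is its central carbon, with three things attached. It is double-bonded to the ketene carbon C3, which in turn is double-bonded to O5. It is single-bonded to C4, the carbonyl carbon of an acetyl group, with O7 as that group's oxygen and a methyl group on C4. And it carries a second acetyl group, unlabelled, which takes part in none of the bond changes. The reacting chain in this partner runs O7, C4, C2, C3: four atoms, with the oxygen at one end and the ketene carbon at the other.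

`C[C:6]#[C:9]C` is the alkyne. C6 and C9 are joined by a triple bond, and each carries one methyl group. Apart from their labels, the two alkyne carbons are alike as drawn.

Writing the step out: O7 ends up on C6, and C3 ends up on C9. That closes the six-membered ring of `CC(=O)[c:2]1[c:4](C)[o:7][c:6](C)[c:9](C)[c:3]1=[O:5]`, which runs O7, C6, C9, C3, C2, C4 and back to O7.

Going round the ring for the order changes: O7-C4 drops to a single bond. C4-C2 rises to a double bond. C2-C3 drops to a single bond. C6-C9 goes from the triple bond of the alkyne to a double bond in the ring. C3-O5 is drawn double on both sides of the arrow.

What sits at the reacting atoms in the product: C3 is the ring carbonyl carbon, bearing O5, with C2 and C9 as its ring neighbours. C2 keeps the spare acetyl group. C4, C6 and C9 each keep their methyl group, and O7 is the ring oxygen between C4 and C6. Neither of the new bonds touches a hydrogen-bearing atom: O7, C3, C6 and C9 all carry none, and the same goes for C2 and C4.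

How far a bond has come means the share that it has made of its change in Wiberg bond order between the path's two ends; energies are electronic, at B3LYP-D3(BJ)/def2-SVP, in the gas phase, counted from the complex of the two partners. The barrier comes to 21.3 kcal/mol, the reaction energy to -51.3 kcal/mol. The saddle point in numbers: O7-C6 2.37 Å (bond order 0.10) and C3-C9 1.90 Å (bond order 0.45). On the mean the two forming bonds have come 26% of their way at the saddle point; the 244 steps of its class computed alike show a median of 24%, eight of ten between 15% and 27%: this step lies at the upper edge of that span, within a point of its end. These steps split at their median reaction energy, -58.4 kcal/mol: the more downhill half has its saddle points at a median of 23%, the other half at 25%: in this class the bonds have come less far at the saddle points of the more downhill steps; this step is of the less downhill half. Its class beside two others computed alike, in the order of their median reaction energies; each gives that median and the median of how far the bonds have come at the saddle points: this step's class, 244 steps: -58.4 kcal/mol, 24%; a 1,3-dipolar cycloaddition of a nitrone to a nitrile, 57 steps: -16.6 kcal/mol, 40%; a retro-hetero-Diels-Alder loss of sulfur dioxide from a sultine to a diene, 85 steps: +7.3 kcal/mol, 55%. Of every 100 steps of this step's class 0 have the bond in O7-C6's place further along at the saddle point, 67 the one in C3-C9's place, and in 33 the two are level or no call can be made; in this step C3-C9 is the further along. Eight of ten or more of the steps of this step's class keep within 9 points of its median; allow for as much on a next step of the class; less far the more downhill that next step is.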